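The reactant `C/[N:4]=[C:7](\C)[O:1][c:3]1cccc(F)c1` is an aryl imidate: N4 bears a methyl group and is drawn double-bonded to C7, C7 bears a second methyl group, and O1 joins C7 to the ring carbon C3. The ring holds a fluorine atom meta to C3. The product `C[N:4]([C:7](C)=[O:1])[c:3]1cccc(F)c1` is an amide: N4 bears the methyl group, C7 and C3, and C7 bears its methyl group and O1 as a carbonyl oxygen. As drawn, from left to right, this step is a Chapman rearrangement. On the product side C3-N4 is a new bond, joining the ring carbon to the nitrogen. The C3-O1 bond is gone. The O1-C7 bond rises to a double bond. The C7-N4 bond drops to a single bond. O1 and N4 are both neighbours of C7, which places the atom that C3 leaves and the atom that it joins one atom apart. N4 has two neighbours in the reactant and three in the product; O1 has two in the reactant and one in the product. Neither species carries a formal charge, and the two are isomers. A reaction energy is the difference between the reactant and the product, each at its lowest located minimum; electronic energies in the gas phase are used throughout; only the level of the energy changes: the geometries are those of B3LYP-D3(BJ)/def2-SVP. At B3LYP/def2-SVP this step's reaction energy is -18.3 kcal/mol; at B3LYP-D3(BJ)/def2-SVP it is -20.5 kcal/mol: the reaction energy shifts by -2.2 kcal/mol. Among the 151 steps counted for this class, shifts run from -3.4 kcal/mol to -1.7 kcal/mol in eight cases of ten, with a median of -2.4 kcal/mol; this step is among those counted and lies inside that span. With a further step of this class in hand, its reaction energy at B3LYP/def2-SVP less 2.4 kcal/mol stands for the one at B3LYP-D3(BJ)/def2-SVP, usually to within 1.0 kcal/mol, as far as that span reaches from the median; it is the shift's spread that the margin measures: how near either level comes to the true value is another matter. For this step the rule yields -18.3 kcal/mol less 2.4 kcal/mol, that is -20.7 kcal/mol, against -20.5 kcal/mol at B3LYP-D3(BJ)/def2-SVP; the difference, 0.2 kcal/mol, is inside the margin.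

How often such an estimate holds was counted on some computed cases of the class; for further cases it may hold less often.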